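The bonds that have to be made and broken stand in the labelled reaction `F[C:8]1=[CH:5][CH2:6]C[CH2:7]1>>F[C:8]1=[CH:7]C[CH:6]=[CH:5]1.[H][H]`: H6-H7 is to be made, H6-C6 and C7-H7 are to be broken. The step drawn here, read from left to right, is a loss of dihydrogen from a five-membered ring (a 1,4-elimination across the ring).

The reactant `F[C:8]1=[CH:5][CH2:6]C[CH2:7]1` is a fluorinated cyclopentene. Its ring has five carbon atoms: C8, C5, C6, C7 and one unlabelled methylene carbon that links C6 to C7. The ring double bond lies between C8 and C5. C8 bears the fluorine and no hydrogen, and it is bonded to C7 as well as to C5. C5 bears one hydrogen, which is untouched in this step. C6 and C7 are both methylene carbons as drawn: C6 carries H6 and one unnamed hydrogen, C7 carries H7 and one unnamed hydrogen. The two hydrogens that leave therefore come one from each of these carbons. The two carbons are separated on one side by the unlabelled methylene and on the other by C8 and C5. Neither departing hydrogen stands on an atom of the double bond: C6 is the ring neighbour of C5, and C7 is the ring neighbour of C8. No bond of the carbon ring breaks, and the fluorine stays on C8.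

H6 and H7 leave the ring as the other product, `[H][H]`, joined by the new H6-H7 bond. With H6-C6 and C7-H7 broken, C6-C5 rises to a double bond and C8-C7 rises to a double bond, while C5-C8 drops to a single bond. The ring product `F[C:8]1=[CH:7]C[CH:6]=[CH:5]1` is a fluorinated cyclopentadiene, with one hydrogen left on C6 and one on C7.

Both barriers are electronic energies in the gas phase, counted from the reactant at its lowest located minimum, on geometries from B3LYP-D3(BJ)/def2-SVP. The barrier of this step: 64.2 kcal/mol at B3LYP/def2-SVP; 62.2 kcal/mol at B3LYP-D3(BJ)/def2-SVP; the move, -2.0 kcal/mol. In its class, 149 steps computed alike, the same change comes to -1.5 kcal/mol in the median and to between -2.1 kcal/mol and -0.9 kcal/mol in eight of ten: this step lies inside that span. For a next step of this class computed alike: add the class's median to the barrier at B3LYP/def2-SVP and allow for 0.6 kcal/mol: so near the sum came to the barrier at B3LYP-D3(BJ)/def2-SVP in eight of ten or more of these steps. This step's own sum, 62.7 kcal/mol, misses its barrier at B3LYP-D3(BJ)/def2-SVP by 0.5 kcal/mol: within the allowance.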